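Read the drawing with me, and start with what sits at the reacting atoms: `CS(=O)(=O)[N:2]=[N+:8]=[N-:6].COC[C:7](C(=O)OC)=[CH2:9]>>COC[C@:7]1(C(=O)OC)[N:2](S(C)(=O)=O)[N:8]=[N:6][CH2:9]1`. The step drawn here, read from left to right, is a 1,3-dipolar cycloaddition of an azide to an alkene.

Which molecule is the azide? It is the left one, methanesulfonyl azide: a chain of three nitrogens, N2, N8 and N6, with N2 bonded to the sulfur of the methanesulfonyl group. The drawing puts a formal plus charge on N8 and a formal minus charge on N6, and N6 is the end of the chain, with nothing else on it. The second molecule is the alkene, and its double bond runs between C7 and C9. What sits on C7? Two groups: a methoxymethyl group and a methyl ester, whose carbonyl carbon is bonded directly to C7. C9 is a methylene end with two hydrogens.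

Now look to the right of the arrow, where one molecule stands. What is it? A five-membered ring of three nitrogens and two carbons, running N2, N8, N6, C9, C7 and back to N2. Two bonds are new: N2-C7 forms at the sulfonyl-bearing nitrogen, and N6-C9 closes the ring at the methylene end. Which bonds are gone? No pair of atoms is parted: C7-C9 drops to a single bond, and N2-N8 drops to a single bond. The formal charges on N8 and N6 are absent from the product as drawn. C7 carries four different neighbours on this side, N2, C9 and the first carbon of each of its two groups, and the product is drawn with one configuration at that centre.

Reaction energies are differences between the separate, relaxed molecules of the two sides; both levels are run on one set of geometries, from B3LYP-D3(BJ)/def2-SVP; the energies are electronic, in the gas phase. For this step the calculation gives a reaction energy of -26.0 kcal/mol at M06-2X/def2-TZVP and of -30.1 kcal/mol at ωB97M-V/def2-TZVP; that is a shift of -4.1 kcal/mol. Among the 636 steps counted for this class, the shift has a median of -3.4 kcal/mol, eight of ten from -4.0 kcal/mol to -2.8 kcal/mol; this step, one of those counted, lies under that span. For a further step of this class, take 3.4 kcal/mol off its reaction energy at M06-2X/def2-TZVP to estimate the one at ωB97M-V/def2-TZVP; the margin is 0.6 kcal/mol, that span's farthest reach from its median; what the margin covers is the shift's spread among the counted steps, not the error of either level. On this step: -26.0 kcal/mol less 3.4 kcal/mol gives -29.4 kcal/mol, against -30.1 kcal/mol at ωB97M-V/def2-TZVP; 0.7 kcal/mol apart, outside the margin.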